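`C1CO[B:3]([CH2:1][CH:2]=[CH2:5])O1.C1CC1[CH:9]=[O:4]`

Which bonds have to be made and broken here? C5-C9 and B3-O4 form and C1-B3 breaks, and you can read all three from the reaction as drawn: `C1CO[B:3]([CH2:1][CH:2]=[CH2:5])O1.C1CC1[CH:9]=[O:4]>>C1CO[B:3]([O:4][C@@H:9](C2CC2)[CH2:5][CH:2]=[CH2:1])O1`. The step drawn here, read from left to right, is an allylboration of an aldehyde. What are the two molecules? On the left stands `[CH2:5]=[CH:2][CH2:1][B:3]1OCCO1`. Its boron atom B3 lies in a five-membered ring with two oxygen atoms and two methylene carbons, and its third bond is to an allyl chain: C1 is the methylene carbon on boron, C2 the middle carbon, and C5 the terminal methylene carbon of the drawn double bond. The partner is `[O:4]=[CH:9]C1CC1`, where the aldehyde carbon C9 bears one hydrogen, a cyclopropyl group and a double bond to O4. And what happens at these atoms? The terminal carbon C5 bonds to C9, the aldehyde oxygen O4 bonds to B3, and C1-B3 breaks. C5-C2 drops to a single bond, C2-C1 rises to a double bond, and O4-C9 drops to a single bond. At the saddle point, B3, C1, C2, C5, C9 and O4 form a ring of six atoms, a boat. In the product, C9 is a stereocentre carrying its hydrogen, the cyclopropyl group, O4 and C5, and B3 bears O4 in place of C1. The two barriers are taken from the separated molecules; one level serves throughout, B3LYP-D3(BJ)/def2-SVP, for geometries and harmonic frequencies too; free energies are for ideal gases at 1 atm each, 298.15 K; in this class two molecules meet at the saddle point. To the electronic barrier are added the changes in zero-point energy and thermal enthalpy and the entropy term, which is minus the temperature times the change in entropy. This step's barrier goes from 8.9 kcal/mol in electronic energy to 26.1 kcal/mol in free energy: by +17.2 kcal/mol. By itself the entropy term is +16.8 kcal/mol: two molecules that moved freely are one unit at the saddle point, and that motion is now vibration. Counted over 56 of the class's steps, the correction has a median of +17.2 kcal/mol; the middle four fifths reach from +16.3 kcal/mol to +18.2 kcal/mol; the step told here lies inside that range. An estimate for a further step of the class: its electronic barrier and 17.2 kcal/mol on top, give or take 1.0 kcal/mol; at least four counted steps in five bear that out. Here: 26.1 kcal/mol by the sum, 26.1 kcal/mol by the calculation: 0.0 kcal/mol apart, inside the margin.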